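How high is the barrier of this step, when one saddle point seems to carry so many different numbers?

Let's begin with what is drawn. In `[CH2:3]=[CH:2]/[CH:5]=[CH:1]/OC`, C1 carries the methoxy group and C3 is a methylene end, with C5 and C2 between them. In `O=C1[CH:4]=[CH:9]C(=O)C(Br)=C1`, C4 and C9 are ring carbons, each standing next to a carbonyl carbon, and the bromine sits on the other ring double bond. C3-C4 and C1-C9 form. C2-C5 rises to a double bond, while C4-C9, C3-C2 and C1-C5 each drop to a single bond.

The step drawn here, read from left to right, is a Diels-Alder reaction.

The forecaster reasoned that the methoxy group should push electron density into the diene. It judged the quinone a strongly electron-poor partner, with a carbonyl group on each side. The forecaster argued that the bromine should withdraw further density. Such a pairing should have a barrier below that of a parent hydrocarbon cycloaddition. The forecaster reasoned that two pi bonds become two sigma bonds, so the step should be strongly exothermic. It expected some of that gain to be spent on the cis-fused ring system and the methoxy group beside the ring fusion.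

Now for the calculation, with one convention to settle: unless something else is named, an energy here is an electronic energy at ωB97M-V/def2-TZVP on geometries from B3LYP-D3(BJ)/def2-SVP in the gas phase, and a barrier is counted from the separated molecules. On that footing, the calculation finds a barrier in electronic energy above the separated molecules at ωB97M-V/def2-TZVP//B3LYP-D3(BJ)/def2-SVP in the gas phase that comes to 14.0 kcal/mol. The blind forecast of 15.0 kcal/mol for the barrier in electronic energy above the separated molecules at ωB97M-V/def2-TZVP//B3LYP-D3(BJ)/def2-SVP in the gas phase lies 1.0 kcal/mol over the calculated value and counts as a hit. The step from end to end carries a -39.5 kcal/mol reaction energy in electronic energy between the separate, relaxed molecules of the two sides at ωB97M-V/def2-TZVP//B3LYP-D3(BJ)/def2-SVP in the gas phase. On that quantity, the blind forecast of -30.0 kcal/mol for the reaction energy in electronic energy between the separate, relaxed molecules of the two sides at ωB97M-V/def2-TZVP//B3LYP-D3(BJ)/def2-SVP in the gas phase lies 9.5 kcal/mol over the calculated value.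

Now keep the same saddle point and change only the kind of energy, starting from that bare electronic energy. The first correction yields a barrier in electronic energy with zero-point energy above the separated molecules at ωB97M-V/def2-TZVP//B3LYP-D3(BJ)/def2-SVP in the gas phase that comes to 15.6 kcal/mol. Enthalpy comes next, with a barrier in enthalpy above the separated molecules at ωB97M-V/def2-TZVP//B3LYP-D3(BJ)/def2-SVP in the gas phase that comes to 15.0 kcal/mol. The free energy brings a barrier in free energy (harmonic, 1 atm) above the separated molecules at ωB97M-V/def2-TZVP//B3LYP-D3(BJ)/def2-SVP in the gas phase that comes to 29.3 kcal/mol. A different treatment of the low modes yields a barrier in free energy (low modes after Grimme, 1 atm) above the separated molecules at ωB97M-V/def2-TZVP//B3LYP-D3(BJ)/def2-SVP in the gas phase that comes to 30.1 kcal/mol.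

For dissolved molecules, the standard state of a free energy is the reference concentration at which every species is counted, a unit molar concentration in place of a gas at fixed pressure. On that reference, the harmonic treatment gives a barrier in free energy (harmonic, 1 M) above the separated molecules at ωB97M-V/def2-TZVP//B3LYP-D3(BJ)/def2-SVP in the gas phase that comes to 27.4 kcal/mol. Its partner for the low modes is a barrier in free energy (low modes after Grimme, 1 M) above the separated molecules at ωB97M-V/def2-TZVP//B3LYP-D3(BJ)/def2-SVP in the gas phase that comes to 28.2 kcal/mol.

Finally, hold the geometries still and change only the method that supplies the electronic energy. With the saddle point and the minima on both sides kept as optimised at B3LYP-D3(BJ)/def2-SVP, the barrier in electronic energy above the separated molecules in the gas phase comes to 6.6 kcal/mol at B3LYP-D3(BJ)/def2-SVP, 10.7 kcal/mol at B3LYP-D3(BJ)/def2-TZVP, 7.6 kcal/mol at PBE0-D3(BJ)/def2-TZVP, 14.8 kcal/mol at ωB97X-D/def2-TZVP and 14.0 kcal/mol at ωB97M-V/def2-TZVP. One comparison stays within the same functional: in electronic energy in the gas phase, the change from B3LYP-D3(BJ)/def2-SVP to B3LYP-D3(BJ)/def2-TZVP//B3LYP-D3(BJ)/def2-SVP raises the barrier, counted from the separated molecules, by 4.1 kcal/mol. A second concerns another functional: in electronic energy in the gas phase, the change from B3LYP-D3(BJ)/def2-SVP to PBE0-D3(BJ)/def2-TZVP//B3LYP-D3(BJ)/def2-SVP moves the barrier, counted from the separated molecules, by 1.0 kcal/mol, which counts as about the same. The third completes the set: in electronic energy in the gas phase, the change from B3LYP-D3(BJ)/def2-SVP to ωB97X-D/def2-TZVP//B3LYP-D3(BJ)/def2-SVP raises the barrier, counted from the separated molecules, by 8.2 kcal/mol.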